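The bonds that have to be made and broken are named by the atom labels of `C[S@@:9](=[O:5])[CH2:7][CH2:8]c1ccccc1F>>C[S:9][OH:5].Fc1ccccc1[CH:8]=[CH2:7]`. The step drawn here, read from left to right, is a sulfoxide syn elimination. The reactant `C[S@@:9](=[O:5])[CH2:7][CH2:8]c1ccccc1F` is a methyl sulfoxide: S9 carries a methyl group, the oxygen O5 and the methylene carbon C7, and it is drawn as a stereocentre. C7 is joined to C8, which bears H8, a second hydrogen and a benzene ring with a fluorine on the ring carbon next to the point of attachment. In the step, the new bond H8-O5 forms and H8-C8 breaks, as H8 passes from C8 to O5. C7-S9 breaks in the same step. The sulfur fragment leaves as `C[S:9][OH:5]`, methanesulfenic acid, in which S9 bears the methyl group and a single bond to O5. The other product is the fluorinated styrene `[CH2:7]=[CH:8]c1ccccc1F`, with C7 as its terminal methylene end and C8 attached to the ring. C8-C7 rises to a double bond.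

Nothing was optimised in a solvent model: the gas-phase geometries are kept, and the energy in such a model is computed on them as they are; as its zero a barrier has the reactant at its lowest located minimum; the barriers told here are electronic energies, all at B3LYP-D3(BJ)/def2-SVP. The barrier of this step is 25.1 kcal/mol in a conductor-like polarizable continuum model of acetonitrile, 24.2 kcal/mol in the SMD (solvation model based on density) continuum model of acetonitrile: a change of -0.9 kcal/mol. Looking at all 96 counted steps of this class, the barrier shifts by a median of -0.8 kcal/mol, in eight of ten steps by -1.0 kcal/mol to -0.4 kcal/mol; this step, itself counted, lies within that span. Turning to a further step of this class, the class's rule gives that step's barrier in the SMD model of acetonitrile as the one in the conductor-like model of acetonitrile less 0.8 kcal/mol, in most cases within 0.4 kcal/mol, the span's greatest distance from the median; the margin speaks of the shift alone and leaves open whether either model is right. This step's barrier by the rule is 25.1 kcal/mol less 0.8 kcal/mol, which is 24.3 kcal/mol, while the SMD model of acetonitrile gives 24.2 kcal/mol; the two lie 0.1 kcal/mol apart, inside the margin; without the 0.8 kcal/mol of the rule the gap is 0.9 kcal/mol.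

How often such an estimate holds was counted on some computed cases of the class; for further cases it may hold less often.

On the same geometries the more reliable ωB97M-V/def2-TZVP puts this step's gas-phase barrier 10.6 kcal/mol higher than B3LYP-D3(BJ)/def2-SVP does.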